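Which groups sit at the reacting atoms? The reactant `CNC(=O)[NH:8][CH:9](C)[CH3:2]` is a urea. Its nitrogen N8 bears one hydrogen, the carbonyl carbon and an isopropyl group, and the far nitrogen of the urea bears a methyl group. C9 is the central carbon of that isopropyl group: it is bonded to N8, to H9, to the methyl carbon C2 and to a second methyl carbon, which carries no label.

The step as drawn is `CNC(=O)[NH:8][CH:9](C)[CH3:2]>>CNC(=O)/[NH+:8]=[C-:9]/C.[CH4:2]`. In this step, as in every member of its class, a carbon-hydrogen bond forms, a carbon-carbon bond breaks, a carbon-hydrogen bond breaks and a carbon-nitrogen single bond becomes a double bond; the members are steps that start from one molecule, all from two public data sets and recomputed here. Membership goes by the changing bonds and by which of them share an atom, not by what else the molecule bears; the largest member has 10 non-hydrogen atoms.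

Which atoms change partners? H9 and C2 both start on C9 and end on each other. The new bond C2-H9 forms, C9-H9 breaks and C9-C2 breaks. The product holding C2 and H9 is methane, `[CH4:2]`. At the saddle point C2, H9 and C9 form a three-membered ring, and N8 lies outside it.

What is new in the other product? In `C/[C-:9]=[NH+:8]/C(=O)NC`, C9-N8 rises to a double bond. N8 bears a formal positive charge and C9 a formal negative charge, and C9 now has two neighbours, N8 and the unlabelled methyl carbon.

The geometries come from B3LYP-D3(BJ)/def2-SVP; the barriers, electronic energies in the gas phase, count from the minimum at the reactant end of the path.

This step's barrier reads 84.1 kcal/mol at M06-2X/def2-TZVP and 83.4 kcal/mol at ωB97M-V/def2-TZVP, a move by -0.7 kcal/mol. The class's own record, 94 steps computed alike: a median move of -0.3 kcal/mol, eight of ten from -1.1 kcal/mol to +1.1 kcal/mol: this step lies inside that span. A small median move, -0.3 kcal/mol: the allowance is what to mind; for a next step of this class computed alike, add the class's median to its barrier at M06-2X/def2-TZVP and allow 1.4 kcal/mol either way for the barrier at ωB97M-V/def2-TZVP: the sum lay that near in eight of ten or more of the steps counted. With nothing added this step's barrier at M06-2X/def2-TZVP lies 0.7 kcal/mol from the one at ωB97M-V/def2-TZVP; the class's median brings it to 83.8 kcal/mol, which is 0.4 kcal/mol off: within the allowance. This step is one of the 94 steps counted.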